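`c1ccc(Oc2ccc[c:9]([N:3]=[N+:1]=[N-:8])[n:6]2)cc1>>c1ccc(Oc2ccc[c:9]3[n:3][n:1][n:8][n:6]23)cc1`

`c1cc(-c2ccoc2)[n:6][c:9]([N:3]=[N+:1]=[N-:8])c1>>c1cc(-c2ccoc2)[n:6]2[n:8][n:1][n:3][c:9]2c1`

Taken from left to right as drawn, the one reaction is an azide-tetrazole ring closure and so is the other.

Both reactions start from the same kind of building block: a pyridine ring with an azide group on C9, the carbon next to the ring nitrogen N6. The azide chain runs C9, N3, N1, N8, with a formal plus charge on N1 and a formal minus charge on N8. Each left-hand side is this one molecule, and each right-hand side is one molecule too: a tetrazole ring fused to the six-membered ring. The new ring has five atoms, C9, N3, N1, N8 and N6, four of them nitrogen, and the two rings share C9 and N6.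

N6-N8 is the one new bond, and it closes the ring. C9-N3 gains double-bond character. No bond is gone as drawn, and the formal charges of the azide chain are absent from the right-hand side.

The two reactions differ in one group. The phenoxy member carries a phenyl ring joined through an oxygen atom, and the 3-furyl member carries a furan ring joined directly through its carbon at position three. In both members the group sits on the other ring carbon next to N6, on both sides of the reaction. The atom of the group bonded to that carbon is two bonds from N6.

Neither the kind of energy nor the level changes: each number is an electronic reaction energy at B3LYP-D3(BJ)/def2-SVP; the structures of reactants and products were optimised once, in the gas phase, and both media use them; two reaction energies within 1.0 kcal/mol of each other are too close to call; otherwise the more negative one is named as the lower; right-hand side less left-hand side, taken between the reactant and the product, each at its lowest located minimum: that is either member's reaction energy.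

In the gas phase the phenoxy member shows a reaction energy of 8.3 kcal/mol, the 3-furyl member one of 0.0 kcal/mol; the 3-furyl member's reaction energy is the lower of the two, by 8.3 kcal/mol.

Taken in a conductor-like polarizable continuum model of toluene, the reaction energy is 4.8 kcal/mol in the phenoxy member's case and -2.3 kcal/mol in the 3-furyl member's, so that the 3-furyl member lies 7.1 kcal/mol lower.

The difference, the 3-furyl member's reaction energy less the phenoxy member's, is itself a reaction energy: that of a formal exchange, the 3-furyl member's reaction run forwards and the phenoxy member's run backwards.

The step from the gas phase to the conductor-like model of toluene changes the reaction energy of the phenoxy member by -3.5 kcal/mol and that of the 3-furyl member by -2.3 kcal/mol; that takes the difference from -8.3 kcal/mol to -7.1 kcal/mol: a change of 1.2 kcal/mol.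

For this class the count runs over 217 pairs, which draw on 176 reactions: signs aside, the median is 3.1 kcal/mol for a reaction energy's shift and 0.2 kcal/mol for a difference's change, and 0.4 kcal/mol bounds the change in eight pairs out of ten; a lower member can be named in the gas phase in 57 pairs: in the conductor-like model of toluene the same member is lower in 47, the other in none, and the call is too close in 10; this pair is part of that count.

Given a further pair from this class, take the difference in the conductor-like model of toluene to be its value in the gas phase: within 0.4 kcal/mol of that value eight times out of ten; in 47 of the 57 ranked pairs the lower member stays the same; for a single reaction energy the median shift is 3.1 kcal/mol, two times the difference's 0.2 kcal/mol or more; the 0.4 kcal/mol reflects how the differences scatter, not how accurate the continuum model is.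

For this pair the rule is off by 1.2 kcal/mol, a miss outside the 0.4 kcal/mol that covers eight pairs in ten; the ranking is the same both times: the 3-furyl member lies lower in the gas phase and in the conductor-like model of toluene.

How often such an estimate holds was counted on some computed cases of the class; for further cases it may hold less often.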